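`O=S(c1cccc2c1ccnc2)(=O)[N:6]1[CH2:5][CH2:3][N:8]([C:1](C2CCCCC2)=[O:2])[CH2:4][CH2:7]1`

A cyclohexanecarbonyl group hangs on N8 through C1, with O2 on C1, and an isoquinoline sulfonyl group hangs on N6. Between them lies the ring of this sulfonyl amide, the cyclohexanecarbonyl isoquinolinesulfonyl piperazine: `O=S(c1cccc2c1ccnc2)(=O)[N:6]1[CH2:5][CH2:3][N:8]([C:1](C2CCCCC2)=[O:2])[CH2:4][CH2:7]1`. The moving part is the ring itself, C4-C7-N6-C5-C3-N8, where C5 and C3 link N6 to N8 along its edge, and C4 and C7 link them along the opposite edge. No bond forms or breaks: this is a piperazine ring moving out of its chair. Every atom of both side groups stays bonded as drawn throughout the motion. Energies and coordinates were computed with OrbMol v2, a neural network potential.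

Reading the drawing alone, the forecaster saw that the ring's nitrogens were unlike: N8 was almost flat, its lone pair delocalised into the carbonyl, while N6 under the arylsulfonyl group stayed somewhat pyramidal, with that bulky group roughly equatorial. A flat N8 took away torsional strain at its end of the ring, and carbon-nitrogen bonds were shorter than carbon-carbon bonds, so the forecaster thought the ring would distort somewhat more easily than cyclohexane. Against that, the path still had to pass through an eclipsed, half-chair-like arrangement around C3-C5 or C4-C7, and the carbonyl oxygen and cyclohexyl group pressed on the neighbouring ring methylenes in a way that resisted changes in the torsions at N8. The amide was judged to stay conjugated throughout, adding no rotation cost, though its partial double bond stiffened the ring near N8. On balance the forecaster put the barrier near that of a saturated ring of the cyclohexane kind. The boat-like end was placed a little lower than in cyclohexane, as flat N8 removed some eclipsing and N6 could adjust its pyramidality. Faint contacts between the sulfonyl oxygens or the fused aromatic ring and the ring hydrogens seemed possible, yet the forecaster still held the boat clearly less stable than the chair.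

Now for the calculation. The ring begins as a chair and ends as a boat-like form. The potential imitates ωB97M-V/def2-TZVPD. Here are the energies along that path. Gas-phase electronic energy is meant, measured from the first minimum. The path climbs to a saddle point 8.3 kcal/mol above the start. The path began from a single starting conformer. The guess for the barrier, 10.5 kcal/mol, came out 2.2 kcal/mol too high. The end lies 3.6 kcal/mol above the start. The boat-like form sits behind a return barrier of 4.7 kcal/mol. The guess for end minus start, 4.5 kcal/mol, came out 0.9 kcal/mol too high. Turning to the geometry at the ring's nitrogens, in the chair the angle sum at N6 is about 345°, at the top of the barrier 355°, in the boat-like form about 355°. The twist about C1-N8 (zero when flat) measures about 15° at the top of the barrier. The other chair lies beyond this step and was not calculated.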